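We write the step on the board and look for the bonds that have to be made and broken: `c1cc([C:1]#[N+:9][CH-:4]/[CH:2]=[CH:3]\[CH3:7])ccn1>>c1cc(/[CH:1]=[N:9]/[CH:4]=[CH:2]\[CH:3]=[CH2:7])ccn1`. H7-C1 forms and H7-C7 breaks. Those are the two drawn changes at hydrogen, and the rest of the chain has to answer to them.

Let us read the left-hand structure atom by atom. C1 is bonded to the pyridine ring, a six-membered ring, and to N9. N9 carries the formal positive charge and C4 the formal negative charge. C4 is bonded to N9 and to C2, C2 is double-bonded to C3, and C3 holds the methyl carbon C7, which carries H7. The right-hand structure is neutral at every atom, with the former H7 on C1. Reading across, C2-C4 rises to a double bond, C7-C3 rises to a double bond, C3-C2 drops to a single bond, and C1-N9 drops from a triple to a double bond. The step drawn here, read from left to right, is a [1,6] shift of hydrogen from a methyl group, cis to the dipole on the far carbon of the vinyl group, to the nitrile carbon of a C-vinyl nitrile ylide, giving a 2-azatriene.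

We take the saddle point and the minima on both sides as optimised at B3LYP-D3(BJ)/def2-SVP, and every other level we meet is a single point on those geometries. Two questions stand open. How high is the barrier at each level, and how many kcal/mol separate each level from the geometry's own?

Here the level is B3LYP-D3(BJ)/def2-SVP in the gas phase, energies are told in electronic energy and a barrier is measured from the reactant at its lowest located minimum, save where something else is named. For the passage of H7 from C7 to C1, the calculation gives a 12.0 kcal/mol barrier above the reactant at its lowest located minimum, in electronic energy at B3LYP-D3(BJ)/def2-SVP in the gas phase.

Now the single points. Two of the levels share one functional and differ in basis set. With the first of these basis sets we read a 14.5 kcal/mol barrier above the reactant at its lowest located minimum, in electronic energy at M06-2X/6-311+G(d,p)//B3LYP-D3(BJ)/def2-SVP in the gas phase. The second basis set brings a 15.6 kcal/mol barrier above the reactant at its lowest located minimum, in electronic energy at M06-2X/def2-TZVP//B3LYP-D3(BJ)/def2-SVP in the gas phase. The remaining level has a functional of its own, and for it we write up a 13.9 kcal/mol barrier above the reactant at its lowest located minimum, in electronic energy at ωB97M-V/def2-TZVP//B3LYP-D3(BJ)/def2-SVP in the gas phase.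

What about the two ends of the step, the ylide on the left and the neutral chain on the right? On the optimised structures we start from a reaction energy that comes to -26.4 kcal/mol between the reactant and the product, each at its lowest located minimum, in electronic energy at B3LYP-D3(BJ)/def2-SVP in the gas phase. The pair of levels with the shared functional brings a reaction energy that comes to -29.5 kcal/mol between the reactant and the product, each at its lowest located minimum, in electronic energy at M06-2X/6-311+G(d,p)//B3LYP-D3(BJ)/def2-SVP in the gas phase, and then a reaction energy that comes to -28.5 kcal/mol between the reactant and the product, each at its lowest located minimum, in electronic energy at M06-2X/def2-TZVP//B3LYP-D3(BJ)/def2-SVP in the gas phase. The remaining single point comes to a reaction energy that comes to -30.5 kcal/mol between the reactant and the product, each at its lowest located minimum, in electronic energy at ωB97M-V/def2-TZVP//B3LYP-D3(BJ)/def2-SVP in the gas phase.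

Back to the barrier, with each level set against the geometry's own, in the same order on the board. From B3LYP-D3(BJ)/def2-SVP to M06-2X/6-311+G(d,p)//B3LYP-D3(BJ)/def2-SVP the barrier, counted from the reactant at its lowest located minimum, rises by 2.5 kcal/mol; both barriers are in electronic energy in the gas phase. For the second basis set, from B3LYP-D3(BJ)/def2-SVP to M06-2X/def2-TZVP//B3LYP-D3(BJ)/def2-SVP the barrier, counted from the reactant at its lowest located minimum, rises by 3.6 kcal/mol; both barriers are in electronic energy in the gas phase. And for the remaining level, from B3LYP-D3(BJ)/def2-SVP to ωB97M-V/def2-TZVP//B3LYP-D3(BJ)/def2-SVP the barrier, counted from the reactant at its lowest located minimum, rises by 1.9 kcal/mol; both barriers are in electronic energy in the gas phase.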